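Look at what sits on the reacting atoms in `[CH2:4]=[S+:8][O-:5].C[C:1]#[CH:3]>>C[C:1]1=[CH:3][O:5][S:8][CH2:4]1`. As drawn, from left to right, this step is a 1,3-dipolar cycloaddition of a sulfine (a thiocarbonyl oxide) to an alkyne.

Start with the left-hand molecule, `[CH2:4]=[S+:8][O-:5]`. What does C4 carry? Two hydrogens and no other group, so it is a bare methylene end, joined by a double bond to S8. S8 bears the formal positive charge and has two neighbours, C4 and O5. O5 is a terminal oxygen with the formal negative charge and no substituent of its own.

Now turn to the partner, `C[C:1]#[CH:3]`, which is propyne. What can you read off its triple bond, C1-C3? The two ends carry different groups: C1 bears the methyl group and C3 bears one hydrogen.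

Which bonds change? Two bonds form: C4-C1, which joins the methylene end to the carbon with the methyl group, and O5-C3, which joins the terminal oxygen to the carbon with the hydrogen. C4-S8 drops to a single bond. C1-C3 drops to a double bond. S8-O5 is drawn as a single bond on both sides of the arrow. At the saddle point, the reacting atoms form a ring of five atoms.

And what is new in the product, `C[C:1]1=[CH:3][O:5][S:8][CH2:4]1`? It is a five-membered ring holding sulfur and oxygen side by side. S8 and O5 carry no formal charge in it, C4 keeps its two hydrogens, C1 keeps the methyl group and C3 keeps its hydrogen.

Electronic energies in the gas phase, barriers from the separated molecules; both levels on geometries from B3LYP-D3(BJ)/def2-SVP. This step's barrier is 20.0 kcal/mol at B3LYP/def2-SVP and 14.4 kcal/mol at B3LYP-D3(BJ)/def2-SVP: it moves by -5.6 kcal/mol. For that change the class's median is -8.9 kcal/mol over 511 steps computed alike; eight of ten lie between -10.6 kcal/mol and -6.8 kcal/mol; this step lies over the upper end of that span. In eight of ten or more of these steps the class's median, added to the barrier at B3LYP/def2-SVP, gave the barrier at B3LYP-D3(BJ)/def2-SVP to within 2.1 kcal/mol: on a next step of the class computed alike allow for that much. On this step itself 20.0 kcal/mol with the median added gives 11.1 kcal/mol, 3.3 kcal/mol from the 14.4 kcal/mol at B3LYP-D3(BJ)/def2-SVP: outside that allowance. Oxidised sulfur needs a larger basis than def2-SVP. B3LYP-D3(BJ)/def2-SVP puts this step's barrier too low: on the same geometries ωB97M-V/def2-TZVP gives 24.6 kcal/mol.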